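The propyl member: `CCC[C@H:1]1[CH2:2][C:6](=O)[O:4]1>>CCC[CH:1]=[CH2:2].O=[C:6]=[O:4]`

The 2-fluorophenyl member: `O=[C:6]1[CH2:2][C@@H:1](c2ccccc2F)[O:4]1>>O=[C:6]=[O:4].Fc1ccccc1[CH:1]=[CH2:2]`

The two reactions drawn here belong to one class: read from left to right, each is a loss of carbon dioxide from a beta-lactone ([2+2] cycloreversion to an alkene).

One swap between the two drawings: the propyl member has a propyl group on C1 where the 2-fluorophenyl member has a 2-fluorophenyl group. Each reactant is a four-membered lactone ring, with one oxygen in the ring and a carbonyl group beside it. Walking round the ring: C1 bears the varied group and one hydrogen, C2 is a methylene, C6 is the carbonyl carbon, and O4 is the ring oxygen, bonded to C6 and to C1. The bond changes are the same for both members. Two bonds break, C2-C6 and C1-O4, and no new bond appears between atoms that start out unbonded. C2-C1 rises to a double bond, and O4-C6 rises to a double bond. The varied group sits directly on C1, an atom that loses a bond. In the 2-fluorophenyl member, the fluorine stands on the phenyl ring carbon adjacent to the one bonded to C1. As products, C6, O4 and the carbonyl oxygen leave as carbon dioxide. C1 and C2 remain as the alkene, a terminal one with the propyl group or the 2-fluorophenyl group on C1.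

For either member a barrier is the height above the reactant at its lowest located minimum; the energies at both levels rest on the geometries optimised at B3LYP-D3(BJ)/def2-SVP; two barriers that lie 1.0 kcal/mol or less apart count as too close to call; every barrier below is an electronic energy in the gas phase.

The barriers at B3LYP-D3(BJ)/def2-SVP are 36.0 kcal/mol for the propyl member and 32.9 kcal/mol for the 2-fluorophenyl member; between the two lies a gap of 3.1 kcal/mol, the 2-fluorophenyl member being the lower.

At ωB97M-V/def2-TZVP one finds a barrier of 40.5 kcal/mol for the propyl member and of 40.0 kcal/mol for the 2-fluorophenyl member; the gap, 0.5 kcal/mol, is too close to call.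

With the change of level the propyl member's barrier moves by +4.5 kcal/mol and the 2-fluorophenyl member's by +7.1 kcal/mol: the gap (the 2-fluorophenyl member's barrier less the propyl member's) goes from -3.1 kcal/mol to -0.5 kcal/mol and so moves by 2.6 kcal/mol.

Among 196 counted pairs that 106 reactions of the class form, the median size of a barrier's move is 6.1 kcal/mol, that of a gap's move 0.8 kcal/mol; 2.0 kcal/mol or less holds for eight of ten gaps; among the 151 pairs with a called gap at B3LYP-D3(BJ)/def2-SVP the order is the same at ωB97M-V/def2-TZVP for 119, the other way round for 4 and too close to call for 28; this pair is among those counted.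

As for a further pair of this class, the gap at ωB97M-V/def2-TZVP is estimated as the gap at B3LYP-D3(BJ)/def2-SVP, plus or minus 2.0 kcal/mol in eight cases of ten; a single barrier is another matter: its median move, 6.1 kcal/mol, is at least twice the gap's, 0.8 kcal/mol; these numbers leave aside how near either level comes to the truth.

For this pair the gap's move is 2.6 kcal/mol: beyond the 2.0 kcal/mol of eight in ten; the 2-fluorophenyl member has the lower barrier at B3LYP-D3(BJ)/def2-SVP; at ωB97M-V/def2-TZVP the two are too close to call.

How often such an estimate holds was counted on some computed cases of the class; for further cases it may hold less often.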